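What sits on the reacting atoms? The drawing answers that: `c12ccccc1c(cc(n2)C#N)[C:7](=[CH2:2])c1ccc(cc1)OC.C[C:1](C)C>>C[C:1]([CH2:2][C:7](c1c2ccccc2nc(C#N)c1)c1ccc(cc1)OC)(C)C`. C7 bears two aryl groups, a methoxy-substituted phenyl ring and a quinoline ring with a cyano group, and it is double-bonded to C2. C2 is a methylene end with two hydrogens. C1 is the radical carbon of the tert-butyl radical and carries three methyl groups.

The change drawn is an addition of a carbon radical to the methylene carbon of a vinyl arene.

What has to change? C2-C1 forms, and C2-C7 drops to a single bond.

What could one foresee from the structures alone? The forecaster reasoned that the new radical on C7 would be strongly stabilised by both aryl groups. It reasoned that the step should be clearly exothermic and that the transition state should be early. The forecaster argued that the tert-butyl radical would be nucleophilic and well matched to an alkene carrying an electron-poor heteroaryl group. The forecaster expected the methyl groups of the radical to keep the intrinsic barrier from vanishing. It thought that free energy would add to the electronic barrier because the partners would be held in a tighter arrangement. The forecaster concluded that the forming bond should be long at the transition state.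

So how far apart are the two carbons at that point? The computed structure has C2-C1 of length 2.35 Å in the transition structure, beside a C2-C1 separation of 1.55 Å in the path's last minimum. The blind guess of 2.38 Å for C2-C1 at the saddle point came out 0.03 Å too long.

What about the other changing bond? The computed lengths are C2-C7 at 1.33 Å at the reactant end of the path, C2-C7 at 1.36 Å at the transition state and C2-C7 at 1.50 Å at the product end.

How high does the barrier lie, and on what terms? One convention has to be fixed: gas-phase free energy (1 atm, 298 K, low modes treated after Grimme) is meant, measured from the two partners' complex. The origin of both energies and geometries is a neural network potential, OrbMol v2. The computation shows a 5.3 kcal/mol barrier. The blind forecast of 7.0 kcal/mol for the barrier ended up 1.7 kcal/mol too high. Only one starting conformer and arrangement of the partners was followed.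

One question remains: what is the energy balance of the step? The answer is a reaction energy of -25.1 kcal/mol from start to end of the path. The potential imitates ωB97M-V with def2-TZVPD.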